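Start with the structures as drawn: `C/[N:5]=[C:6](CC#N)/[CH:7]=[CH:9]\[O:4][SiH:3](C)C>>C[N:5](/[C:6](CC#N)=[CH:7]\[CH:9]=[O:4])[SiH:3](C)C`. On the left, a silyl group carrying two methyl groups and one hydrogen sits on O4, O4 sits on C9, and C9 is joined by a double bond to C7. C7 is joined to C6, which carries a cyanomethyl group and is double-bonded to N5, and N5 bears a methyl group. On the right, the same silyl group sits on N5, and O4 is a carbonyl oxygen on C9. So N5-Si3 forms and O4-Si3 breaks. Between N5 and O4 the chain rearranges: C6-C7 rises to a double bond, C9-O4 rises to a double bond, N5-C6 drops to a single bond and C7-C9 drops to a single bond.

As drawn, from left to right, this step is a 1,5-shift of a silyl group from oxygen to nitrogen.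

Two things have to be known: how high the barrier is, and how far that number differs from level to level. The saddle point and the minima on both sides were optimised at B3LYP-D3(BJ)/def2-SVP, and every other level here is a single point on those geometries. The level is B3LYP-D3(BJ)/def2-SVP in the gas phase and the energies are given in electronic energy, unless something else is named; a barrier is counted from the reactant at its lowest located minimum.

How much of the number belongs to the dispersion term? At B3LYP-D3(BJ)/def2-SVP, in electronic energy, the D3(BJ) dispersion term lowers the barrier, counted from the reactant at its lowest located minimum, by 1.7 kcal/mol. Does a change of basis set move it? Set against B3LYP-D3(BJ)/def2-SVP, B3LYP-D3(BJ)/def2-TZVP//B3LYP-D3(BJ)/def2-SVP raises the barrier, counted from the reactant at its lowest located minimum, by 2.3 kcal/mol, both in electronic energy in the gas phase. What happens with another functional, taken with each of two basis sets? Set against B3LYP-D3(BJ)/def2-SVP, M06-2X/6-31G(d)//B3LYP-D3(BJ)/def2-SVP moves the barrier, counted from the reactant at its lowest located minimum, by 1.0 kcal/mol, which counts as about the same, both in electronic energy in the gas phase. The next check keeps the functional of that level and changes the basis set. Set against B3LYP-D3(BJ)/def2-SVP, M06-2X/def2-TZVP//B3LYP-D3(BJ)/def2-SVP raises the barrier, counted from the reactant at its lowest located minimum, by 2.5 kcal/mol, both in electronic energy in the gas phase. One further level remains to be checked. Set against B3LYP-D3(BJ)/def2-SVP, ωB97X-D/6-311+G(d,p)//B3LYP-D3(BJ)/def2-SVP raises the barrier, counted from the reactant at its lowest located minimum, by 2.2 kcal/mol, both in electronic energy in the gas phase.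

Those are differences, and a careful reader still needs the barriers themselves, each with its level. The geometry's own level gives a barrier in electronic energy above the reactant at its lowest located minimum at B3LYP-D3(BJ)/def2-SVP in the gas phase that comes to 5.9 kcal/mol. Taking out the dispersion term leaves a barrier in electronic energy above the reactant at its lowest located minimum at B3LYP/def2-SVP//B3LYP-D3(BJ)/def2-SVP in the gas phase that comes to 7.6 kcal/mol. The change of basis set brings a barrier in electronic energy above the reactant at its lowest located minimum at B3LYP-D3(BJ)/def2-TZVP//B3LYP-D3(BJ)/def2-SVP in the gas phase that comes to 8.2 kcal/mol. The calculation then gives a barrier in electronic energy above the reactant at its lowest located minimum at M06-2X/6-31G(d)//B3LYP-D3(BJ)/def2-SVP in the gas phase that comes to 6.8 kcal/mol. With the second basis set comes a barrier in electronic energy above the reactant at its lowest located minimum at M06-2X/def2-TZVP//B3LYP-D3(BJ)/def2-SVP in the gas phase that comes to 8.4 kcal/mol. The last of the six is a barrier in electronic energy above the reactant at its lowest located minimum at ωB97X-D/6-311+G(d,p)//B3LYP-D3(BJ)/def2-SVP in the gas phase that comes to 8.0 kcal/mol.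

What remains to be asked is how the two sides of the step stand to each other. The same six levels answer, in the same order. The geometry's own level has a reaction energy in electronic energy between the separate, relaxed molecules of the two sides at B3LYP-D3(BJ)/def2-SVP in the gas phase that comes to 2.0 kcal/mol. Taking out the dispersion term leaves a reaction energy in electronic energy between the separate, relaxed molecules of the two sides at B3LYP/def2-SVP//B3LYP-D3(BJ)/def2-SVP in the gas phase that comes to 4.7 kcal/mol. The change of basis set brings a reaction energy in electronic energy between the separate, relaxed molecules of the two sides at B3LYP-D3(BJ)/def2-TZVP//B3LYP-D3(BJ)/def2-SVP in the gas phase that comes to 4.9 kcal/mol. Next stands a reaction energy in electronic energy between the separate, relaxed molecules of the two sides at M06-2X/6-31G(d)//B3LYP-D3(BJ)/def2-SVP in the gas phase that comes to 4.0 kcal/mol. With the second basis set comes a reaction energy in electronic energy between the separate, relaxed molecules of the two sides at M06-2X/def2-TZVP//B3LYP-D3(BJ)/def2-SVP in the gas phase that comes to 6.0 kcal/mol. The last of the six is a reaction energy in electronic energy between the separate, relaxed molecules of the two sides at ωB97X-D/6-311+G(d,p)//B3LYP-D3(BJ)/def2-SVP in the gas phase that comes to 2.9 kcal/mol.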